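`C/[N:5]=[CH:2]/[C:1](C=O)=[C:9](/C)[CH3:3]`

A: N5 carries a methyl group and is doubly bonded to C2, a carbon with one hydrogen. C2 is bonded to C1, which bears the formyl group and is doubly bonded to C9. C9 carries a methyl group and also C3, a second methyl carbon, which holds H3.

B: And the step as drawn?

A: The reaction is `C/[N:5]=[CH:2]/[C:1](C=O)=[C:9](/C)[CH3:3]>>C[NH:5]/[CH:2]=[C:1](/C=O)[C:9](C)=[CH2:3]`. The H3-C3 bond breaks and the H3-N5 bond forms. C3-C9 rises to a double bond, as does C1-C2, while C9-C1 and C2-N5 each drop to a single bond. The step drawn here, read from left to right, is a [1,5] sigmatropic shift of hydrogen from a methyl group, cis to the imine carbon and facing the lone pair of nitrogen, to the nitrogen of a 1-azadiene, giving a dienamine.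

B: What height would one expect from the structures?

A: The forecaster reasoned that the hydrogen would have to bridge two atoms at the ends of a chain folding into a ring. It thought that nitrogen should ease this compared with an all-carbon chain, since the new H3-N5 bond would be strong. It expected the formyl group to assist through push-pull polarization. It guessed a barrier beneath the all-carbon value.

B: And the energy balance of the step?

A: The forecaster argued that two effects should oppose each other. It judged that trading the imine for an enamine and an internal double bond for a terminal methylene would cost energy. It expected conjugation of the nitrogen lone pair through C2 and C1 into the carbonyl oxygen to pay this back. It concluded that the product should lie beneath the reactant.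

B: Then let us have the height.

A: Unless something else is named, barriers are counted from the reactant at its lowest located minimum and given in electronic energy, in the gas phase, at ωB97M-V/def2-TZVP//B3LYP-D3(BJ)/def2-SVP. The calculation finds a 24.6 kcal/mol barrier at ωB97M-V/def2-TZVP//B3LYP-D3(BJ)/def2-SVP in the gas phase, in electronic energy, above the reactant at its lowest located minimum. The blind forecast of 30.0 kcal/mol for the barrier in electronic energy above the reactant at its lowest located minimum at ωB97M-V/def2-TZVP//B3LYP-D3(BJ)/def2-SVP in the gas phase came out 5.4 kcal/mol too high.

B: That is the bare electronic energy. What comes next?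

A: Zero-point energy is the vibrational energy that a molecule keeps even in its lowest state. With it, the saddle point stands at a 21.8 kcal/mol barrier at ωB97M-V/def2-TZVP//B3LYP-D3(BJ)/def2-SVP in the gas phase, in electronic energy with zero-point energy, above the reactant at its lowest located minimum.

B: Enthalpy?

A: There the calculation has a 21.3 kcal/mol barrier at ωB97M-V/def2-TZVP//B3LYP-D3(BJ)/def2-SVP in the gas phase, in enthalpy, above the reactant at its lowest located minimum.

B: And free energy?

A: The harmonic treatment yields a 22.3 kcal/mol barrier at ωB97M-V/def2-TZVP//B3LYP-D3(BJ)/def2-SVP in the gas phase, in free energy (harmonic, 1 atm), above the reactant at its lowest located minimum. Treating the low modes after Grimme yields a 22.3 kcal/mol barrier at ωB97M-V/def2-TZVP//B3LYP-D3(BJ)/def2-SVP in the gas phase, in free energy (low modes after Grimme, 1 atm), above the reactant at its lowest located minimum.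

B: What does the standard state do?

A: The harmonic treatment at that standard state gives a 22.3 kcal/mol barrier at ωB97M-V/def2-TZVP//B3LYP-D3(BJ)/def2-SVP in the gas phase, in free energy (harmonic, 1 M), above the reactant at its lowest located minimum. With the low modes after Grimme, the value is a 22.3 kcal/mol barrier at ωB97M-V/def2-TZVP//B3LYP-D3(BJ)/def2-SVP in the gas phase, in free energy (low modes after Grimme, 1 M), above the reactant at its lowest located minimum.

B: Where else might the count start?

A: The minimum at the reactant end of the path is a starting point of its own. Counted from there, the electronic climb is a 24.6 kcal/mol barrier at ωB97M-V/def2-TZVP//B3LYP-D3(BJ)/def2-SVP in the gas phase, in electronic energy, above the minimum at the reactant end of the path.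

B: Where does the step lead?

A: The path shows a reaction energy of -3.2 kcal/mol at B3LYP-D3(BJ)/def2-SVP in the gas phase, in electronic energy, between the minima at the two ends of the path. The calculation has a reaction energy of -2.2 kcal/mol at ωB97M-V/def2-TZVP//B3LYP-D3(BJ)/def2-SVP in the gas phase, in electronic energy, between the minima at the two ends of the path. The step ends with a reaction energy of -3.8 kcal/mol at ωB97M-V/def2-TZVP//B3LYP-D3(BJ)/def2-SVP in the gas phase, in electronic energy, between the reactant and the product, each at its lowest located minimum. The blind forecast of -3.0 kcal/mol for the reaction energy in electronic energy between the reactant and the product, each at its lowest located minimum at ωB97M-V/def2-TZVP//B3LYP-D3(BJ)/def2-SVP in the gas phase came out 0.8 kcal/mol too high, which counts as a hit.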